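Look at what sits on the reacting atoms in `[CH:7]#[N+:9][NH-:6].C/[CH:4]=[CH:1]/CC#N>>C[C@H:4]1[NH:6][N:9]=[CH:7][C@@H:1]1CC#N`. On the alkene, C4 bears a methyl group, and C1 bears a methylene that carries the cyano group. On the smaller partner, C7 and N6 each bear one hydrogen. N6 has the formal negative charge and the central N9 has the formal positive charge. The step drawn here, read from left to right, is a 1,3-dipolar cycloaddition of a nitrile imine to an alkene. C7-C1 and N6-C4 are the new bonds, C1-C4 drops to a single bond, and C7-N9 drops from a triple to a double bond. The product is a five-membered ring.

What would you expect from the structures alone? The forecaster reasoned that the nitrile imine carries no aryl group and should be especially reactive. The forecaster judged the alkene electronically ordinary, since the cyano group stands a methylene away from the double bond. Two substituents on the double bond should raise the barrier somewhat against a terminal alkene. The forecaster expected a strongly exothermic step because two sigma bonds replace one pi bond of the alkene and one of the dipole, and because the dipole itself is a high-energy species.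

Now the convention for the energies: unless something else is named, barriers are counted from the separated molecules and given in electronic energy, in the gas phase, at ωB97M-V/def2-TZVP//B3LYP-D3(BJ)/def2-SVP. How high is the climb, then? The calculation gives a barrier of 7.6 kcal/mol above the separated molecules, in electronic energy at ωB97M-V/def2-TZVP//B3LYP-D3(BJ)/def2-SVP in the gas phase. The blind forecast of 9.0 kcal/mol for the barrier in electronic energy above the separated molecules at ωB97M-V/def2-TZVP//B3LYP-D3(BJ)/def2-SVP in the gas phase was 1.4 kcal/mol too high, which counts as a hit.

But from where do you count? The two partners also form a complex, a minimum at the reactant end of the path. The same saddle point stands at a barrier of 13.9 kcal/mol above the complex of the two partners, in electronic energy at ωB97M-V/def2-TZVP//B3LYP-D3(BJ)/def2-SVP in the gas phase.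

Switch now to the level on which the geometries were optimised. Counted from the complex of the two partners the barrier in electronic energy at B3LYP-D3(BJ)/def2-SVP in the gas phase is 8.2 kcal/mol higher than counted from the separated molecules. The depth of the complex is no sharp number here: in a double-zeta basis close partners borrow each other's basis functions, and that lowers both the complex and the transition state by a few kcal/mol against the separated molecules.

What happens if you keep every geometry and change only the method for the energy? With the saddle point and the minima on both sides kept as optimised at B3LYP-D3(BJ)/def2-SVP, the barrier in electronic energy above the separated molecules in the gas phase comes to 4.0 kcal/mol at B3LYP-D3(BJ)/def2-SVP, 10.3 kcal/mol at B3LYP/6-31G(d), 3.5 kcal/mol at PBE0-D3(BJ)/def2-SVP and 7.6 kcal/mol at ωB97M-V/def2-TZVP. Take the first comparison with the geometry's own level. Set against B3LYP-D3(BJ)/def2-SVP, B3LYP/6-31G(d)//B3LYP-D3(BJ)/def2-SVP raises the barrier, counted from the separated molecules, by 6.3 kcal/mol; both barriers are in electronic energy in the gas phase. The second comparison uses the same reference. Set against B3LYP-D3(BJ)/def2-SVP, PBE0-D3(BJ)/def2-SVP//B3LYP-D3(BJ)/def2-SVP moves the barrier, counted from the separated molecules, by 0.5 kcal/mol: the two values count as about the same; both barriers are in electronic energy in the gas phase.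

What does a continuum around the molecules do? The barrier, counted from the separated molecules, rises by 3.5 kcal/mol on the way from the gas phase into a conductor-like polarizable continuum model of acetonitrile, at B3LYP-D3(BJ)/def2-SVP, in electronic energy; the barrier, counted from the separated molecules, rises by 2.7 kcal/mol on the way from the gas phase into the SMD (solvation model based on density) continuum model of acetonitrile, at B3LYP-D3(BJ)/def2-SVP, in electronic energy. The other solvent gets the same two models. The barrier, counted from the separated molecules, rises by 2.0 kcal/mol on the way from the gas phase into a conductor-like polarizable continuum model of toluene, at B3LYP-D3(BJ)/def2-SVP, in electronic energy; the barrier, counted from the separated molecules, rises by 1.2 kcal/mol on the way from the gas phase into the SMD (solvation model based on density) continuum model of toluene, at B3LYP-D3(BJ)/def2-SVP, in electronic energy.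

Where does the step lead? The step has a -68.2 kcal/mol reaction energy between the separate, relaxed molecules of the two sides, in electronic energy at ωB97M-V/def2-TZVP//B3LYP-D3(BJ)/def2-SVP in the gas phase. The blind forecast of -55.0 kcal/mol for the reaction energy in electronic energy between the separate, relaxed molecules of the two sides at ωB97M-V/def2-TZVP//B3LYP-D3(BJ)/def2-SVP in the gas phase was 13.2 kcal/mol too high. The path has a -60.8 kcal/mol reaction energy between the minima at the two ends of the path, in electronic energy at ωB97M-V/def2-TZVP//B3LYP-D3(BJ)/def2-SVP in the gas phase. The geometry's own level has a -54.1 kcal/mol reaction energy between the minima at the two ends of the path, in electronic energy at B3LYP-D3(BJ)/def2-SVP in the gas phase.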